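How far along its path does the saddle point of this step lie, and does that go with the others of its class?

Let us begin with what each reacting atom carries in `CS[CH:7]=[C:8]=O.CS[CH:6]=[C:3]=O>>CS[C@@H:7]1[C:8](=O)[C@H:6](SC)[C:3]1=O`. Both starting molecules are the same compound, `CSC=C=O`, drawn twice under separate labels, `CS[CH:7]=[C:8]=O` and `CS[CH:6]=[C:3]=O`. In one copy, C7 bears a methylthio group and one hydrogen, and a double bond joins it to C8. C8 carries a doubly bonded oxygen and has no other substituent, so it stands between two double bonds. The other copy repeats this arrangement under new labels: C6 bears the methylthio group and one hydrogen, and C3 is the carbon with the doubly bonded oxygen. Seen from C8, the methylthio group sits on the neighbouring carbon, and the same holds for C3. So there are four reacting atoms: two that bear sulfur and two that bear oxygen.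

As drawn, from left to right, this step is a [2+2] cycloaddition of two ketenes to a cyclobutane-1,3-dione.

Now take the bonds one pair of atoms at a time. A new bond forms between C7 and C3, and this joins the sulfur-bearing carbon of one molecule to the oxygen-bearing carbon of the other. A new bond also forms between C8 and C6, which makes the same kind of link in the opposite sense. C7-C8 drops to a single bond, and C6-C3 drops to a single bond. Two bonds form and none breaks. The carbon-oxygen double bonds stay double as drawn, and so the product carries two ketone groups, one at C8 and one at C3.

Walking round the product, one passes C7, C8, C6 and C3 and then comes back to C7. C7 and C6 each keep their methylthio group and their hydrogen, and the product is drawn with a defined configuration at both. Each of them now has C8 and C3 as neighbours, so each ketone carbon stands between two carbons that bear sulfur. The product's ring holds four carbon atoms, and its ketone groups stand opposite each other.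

How far a bond has come means the share that it has made of its change in Wiberg bond order between the path's two ends; energies are electronic, at B3LYP-D3(BJ)/def2-SVP, in the gas phase, counted from the complex of the two partners. This step's barrier is 17.6 kcal/mol and its reaction energy -19.9 kcal/mol. The saddle point has C7-C3 at 1.89 Å (bond order 0.48) and C8-C6 at 2.77 Å (bond order 0.09). On the mean the two forming bonds have come 31% of their way at the saddle point; the 68 steps of its class computed alike show a median of 39%, eight of ten between 29% and 47%: this step lies inside that span. Halved at the median of their reaction energies, -27.8 kcal/mol, these steps show a median of 33% at the saddle points of the more downhill half and of 43% in the other half: in this class the bonds have come less far at the saddle points of the more downhill steps; this step is of the less downhill half. Over 87 classes computed alike the classes' saddle points lie at a median of 27% in the most downhill third of the classes, by their median reaction energies (-107.9 kcal/mol to -31.5 kcal/mol), of 39% in the middle third and of 51% in the third at the uphill end (-9.5 kcal/mol to +39.7 kcal/mol); this step's class, at -27.8 kcal/mol, stands in the middle third; for related steps textbooks know this direction, the more downhill the earlier the saddle point, as the Hammond postulate. In 99 of every 100 steps of this step's class the bond that stands in C7-C3's place is further along at the saddle point than the one in C8-C6's, in 1 the other way round; in 0 the two are level or no call can be made; in this step C7-C3 is the further along. Eight of ten or more of the steps of this step's class keep within 10 points of its median; allow for as much on a next step of the class; less far the more downhill that next step is.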